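`O=[C:1]=[CH:8]F.FC(F)[CH:9]=[O:7]>>O=[C:1]1[C@H:8](F)[C@@H:9](C(F)F)[O:7]1`

`C[CH:8]=[C:1]=O.FC(F)[CH:9]=[O:7]>>C[C@@H:8]1[C:1](=O)[O:7][C@H:9]1C(F)F`

The two reactions drawn here belong to one class: read from left to right, each is a [2+2] cycloaddition of a ketene with a carbonyl compound to a beta-lactone.

Both reactions share the same aldehyde partner: its carbonyl carbon C9 bears a hydrogen and a difluoromethyl group, and its carbonyl oxygen is O7. The other partner is a ketene in each case, with a central carbon C1 that carries the terminal oxygen and is double-bonded to C8. In the fluoro member and the methyl member alike, two bonds form: C8-C9 and C1-O7. C8-C1 drops to a single bond, and C9-O7 drops to a single bond. The one group that is changed stands on C8: a fluorine atom in the fluoro member, a methyl group in the methyl member. C8 gains a bond, and the changed group sits directly on it. Each product is a four-membered beta-lactone ring of C1, C8, C9 and O7, with a carbonyl oxygen on C1, the changed group on C8 and the difluoromethyl group on C9.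

One set of geometries, from B3LYP-D3(BJ)/def2-SVP, serves both levels; the two barriers have the same kind of zero: the separated molecules; electronic energy and the gas phase apply to every barrier here; no lower barrier is named where the two lie within 1.0 kcal/mol. At B3LYP-D3(BJ)/def2-SVP the calculation gives 7.1 kcal/mol for the fluoro member and 17.6 kcal/mol for the methyl member: the fluoro member has the lower barrier, by 10.5 kcal/mol. At ωB97M-V/def2-TZVP, the fluoro member has a barrier of 11.3 kcal/mol and the methyl member one of 20.4 kcal/mol: the two lie 9.1 kcal/mol apart, and the fluoro member has the lower barrier. With the change of level the fluoro member's barrier moves by +4.2 kcal/mol and the methyl member's by +2.8 kcal/mol; taken as the methyl member's barrier less the fluoro member's, the gap is +10.5 kcal/mol at B3LYP-D3(BJ)/def2-SVP and +9.1 kcal/mol at ωB97M-V/def2-TZVP, a move of 1.4 kcal/mol. With 461 pairs of 357 reactions of this class counted, a single barrier moves by a median of 4.7 kcal/mol, the gap of a pair by a median of 0.7 kcal/mol, signs left aside; eight of ten gaps stay within 1.5 kcal/mol; 338 of the pairs have a gap that is called at B3LYP-D3(BJ)/def2-SVP: at ωB97M-V/def2-TZVP the order is kept in 306 of these, turned round in 4 and too close to call in 28; this pair is one of those counted. With a further pair of the class in view, the gap at B3LYP-D3(BJ)/def2-SVP stands for the gap at ωB97M-V/def2-TZVP, give or take 1.5 kcal/mol in eight cases of ten; a single barrier is another matter: its median move, 4.7 kcal/mol, is at least twice the gap's, 0.7 kcal/mol; how true either level is lies outside these numbers. Here the gap moves by 1.4 kcal/mol, which is within the allowance of 1.5 kcal/mol; the fluoro member has the lower barrier at B3LYP-D3(BJ)/def2-SVP and at ωB97M-V/def2-TZVP alike: the order holds.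

How often such an estimate holds was counted on some computed cases of the class; for further cases it may hold less often.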